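`CC[n:3]1[n:1][c:4](-c2cccc(C(F)(F)F)c2)[o:5][c:7]1=O`

Which bonds have to be made and broken here, and what becomes of C4-O5 and N3-C7? Read the reaction with me: `CC[n:3]1[n:1][c:4](-c2cccc(C(F)(F)F)c2)[o:5][c:7]1=O>>CC[N-:3][N+:1]#[C:4]c1cccc(C(F)(F)F)c1.O=[C:7]=[O:5]`. As drawn, from left to right, this step is a loss of carbon dioxide from a 1,3,4-oxadiazol-2(3H)-one to a nitrile imine.

Start with the left-hand side. You have one molecule, built on a five-membered ring of two nitrogens, two carbons and one oxygen. Go round it once: N3 is bonded to N1, N1 to C4, C4 to O5, O5 to C7, and C7 to N3. What sits at the reacting atoms? N3 carries an ethyl group, C4 carries a phenyl ring with a trifluoromethyl group in the meta position, and C7 carries a carbonyl oxygen outside the ring.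

Now the changes. C4-O5 breaks and N3-C7 breaks: those are the two bonds you have to cut. Which bonds are new? The drawing marks none between atoms that were apart on the left. What do you find on the right instead? Two separate molecules. One is carbon dioxide: C7 stands between O5 and the former carbonyl oxygen, and C7-O5 rises to a double bond. The other is an open chain: the ethyl group on N3, then N1, then C4 with its substituted phenyl ring. C4-N1 is a double bond in the ring and a triple bond in the chain. N3 bears a formal negative charge, and N1 bears a formal positive one.

One set of geometries, optimised at B3LYP-D3(BJ)/def2-SVP, serves both levels; reaction energies are differences between the separate, relaxed molecules of the two sides; the comparison is of electronic energies in the gas phase. At M06-2X/def2-TZVP this step's reaction energy is 51.7 kcal/mol; at ωB97M-V/def2-TZVP it is 53.3 kcal/mol; the shift is +1.6 kcal/mol. In this class, with 111 steps counted, the median shift is +2.5 kcal/mol and eight of ten fall between +1.6 kcal/mol and +3.8 kcal/mol; among those counted, this step lies at the lower end of that span. For a further step in this class, the estimate of the reaction energy at ωB97M-V/def2-TZVP is the value at M06-2X/def2-TZVP plus 2.5 kcal/mol, allowing 1.3 kcal/mol (how far the span above reaches from its median); the margin is on the shift between the two levels alone, not on how accurate either level is. For this step the rule yields 51.7 kcal/mol plus 2.5 kcal/mol, that is 54.2 kcal/mol; at ωB97M-V/def2-TZVP the calculation gives 53.3 kcal/mol, a gap of 0.9 kcal/mol, inside the margin.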